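`C[O:9][C@@H:6](N)[CH2:3][OH:8]`

Groups first. C6 carries a methoxy group through O9, an amino group and one hydrogen. Its neighbour C3 is a methylene carbon with a hydroxyl group through O8. The step as drawn: `C[O:9][C@@H:6](N)[CH2:3][OH:8]>>C[O:9][CH2:3][C@@H:6](N)[OH:8]`.

A class here gathers steps in which the same bonds change; in this step two carbon-oxygen bonds form and two carbon-oxygen bonds break; its fellow members are steps that start from one molecule, from two public data sets, recomputed here. The sorting looks at the changing bonds and at which of them share an atom, at nothing beyond in the molecule; the members hold up to 9 non-hydrogen atoms.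

The reactant `C[O:9][C@@H:6](N)[CH2:3][OH:8]` is an open molecule on a two-carbon backbone with an oxygen on each carbon, and no ring as drawn. C6 is a stereocentre, drawn with a defined configuration. O9 bears a methyl group and O8 a hydrogen, and no atom carries a formal charge. C6-O9 breaks and C3-O8 breaks, which takes both oxygens off their carbons. C6-O8 forms and C3-O9 forms, each oxygen landing on the neighbouring carbon. At the saddle point C3, C6, O8 and O9 make up a ring of four atoms. In the product `C[O:9][CH2:3][C@@H:6](N)[OH:8]` C3 now bears the methoxy group, and C6 bears the hydroxyl group beside the amino group.

Gas phase, electronic energies, barriers from the minimum at the reactant end of the path; the geometries come from B3LYP-D3(BJ)/def2-SVP. -5.2 kcal/mol: by so much this step's barrier moves from M06-2X/def2-TZVP, 86.2 kcal/mol, to ωB97M-V/def2-TZVP, 81.0 kcal/mol. Of its class 127 steps are computed alike: for them that move has a median of -5.4 kcal/mol, and eight of ten lie between -6.3 kcal/mol and -3.8 kcal/mol: this step lies inside that span. Take the barrier at M06-2X/def2-TZVP of a next step computed alike and add the median of its class; the barrier at ωB97M-V/def2-TZVP should lie within 1.6 kcal/mol of that: the sum lay that near in eight of ten or more of the steps counted. Left as it stands, this step's 86.2 kcal/mol at M06-2X/def2-TZVP lies 5.2 kcal/mol from its barrier at ωB97M-V/def2-TZVP; adding the median gives 80.8 kcal/mol and leaves 0.2 kcal/mol: within the allowance. This step is itself among the 127 steps counted.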